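In the reaction `CC(C)[N:1]=[N+:4]=[N-:8].C[C:7]#[C:6]Br>>CC(C)[n:1]1[n:4][n:8][c:6](Br)[c:7]1C`, an isopropyl group sits on N1, the end of the azide chain that is bonded to carbon, and the chain runs on through N4, formally positive, to N8, formally negative and bearing no substituent. The alkyne has two different ends: C7 carries a methyl group, C6 carries a bromine atom, and C7-C6 is drawn as a triple bond. The product shows how the two partners are joined. N1 is bonded to C7 there, so the carbon with the methyl group stands next to the nitrogen with the isopropyl group. N8 is bonded to C6, so the carbon with the bromine atom stands next to the unsubstituted end of the former azide chain. Two bonds form in this step, N1-C7 and N8-C6. Each joins a nitrogen atom to a carbon atom, and each runs from an end of the azide chain to an end of the alkyne; N4, the central nitrogen, receives no new partner. The product is a triazole with a five-membered ring of three nitrogen atoms and two carbon atoms. Going round that ring, the atoms are N1, N4, N8, C6 and C7. No bond is drawn as broken: nothing leaves, no hydrogen moves, and the isopropyl group, the methyl group and the bromine atom keep their places on N1, C7 and C6. The product is drawn with no formal charge on any atom, and every atom of both reactants ends up in this one molecule.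

No structure was relaxed in a solvent: each number there rests on single points at the gas-phase geometries and is set against the gas phase; energies are electronic, at B3LYP-D3(BJ)/def2-SVP, the barrier counted from the complex of the two partners; 0.5 kcal/mol or less counts as about the same. The calculation gives this step a barrier of 21.4 kcal/mol in the gas phase. In acetonitrile the conductor-like model lowers the barrier by 0.3 kcal/mol and SMD lowers it by 0.9 kcal/mol: the first counts as about the same as in the gas phase. In toluene the conductor-like model lowers the barrier by 0.1 kcal/mol and SMD lowers it by 0.6 kcal/mol: the first counts as about the same as in the gas phase. Acetonitrile and toluene leave the barrier about where the other does, 0.2 kcal/mol apart, both in the conductor-like model. By charge is meant the IAO charge. The labelled atoms are the three azide nitrogens N1, N4 and N8 and the two alkyne carbons C6 and C7; at them N1-C7 and N8-C6 form, and the bond orders of N4-N8 and C7-C6 go down. Signs aside, the labelled atoms bear 0.27 e less charge at the transition state than at the reactant end of the path. In every 100 steps computed alike whose labelled atoms bear over 0.10 e less charge, signs aside, at the transition state, acetonitrile in the conductor-like model lowers the barrier in 31, raises it in 33 and leaves it about the same in 36: this step belongs to the 36 with about the same barrier; in SMD acetonitrile lowers this step's barrier.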